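Look at `CC[B:9](CC)[CH2:1][C:5](CC#N)=[O:7]>>CC[B:9](CC)[O:7][C:5](CC#N)=[CH2:1]`. B9-O7 forms and B9-C1 breaks. Those are the two bonds drawn as made and lost. In the same step, C1-C5 rises to a double bond and C5-O7 drops to a single bond. The two ethyl groups stay on boron and the cyano group stays at the end of its chain on C5. As drawn, from left to right, this step is a 1,3-shift of boron from carbon to oxygen in an alpha-boryl ketone.

So what do you want to know? How high is the barrier of this one saddle point? Is that one number, or several? Does it change with the kind of energy you count, and with the method you apply to the same structures?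

Let us fix the terms: the level is ωB97M-V/def2-TZVP//B3LYP-D3(BJ)/def2-SVP in the gas phase, the energies are given in electronic energy and a barrier is counted from the reactant at its lowest located minimum, unless something else is named. The step has to clear a 13.3 kcal/mol barrier at ωB97M-V/def2-TZVP//B3LYP-D3(BJ)/def2-SVP in the gas phase, in electronic energy, above the reactant at its lowest located minimum.

Now walk through the kinds of energy, one at a time. Zero-point energy is the vibrational energy that a molecule keeps even in its lowest vibrational state. Include it and you have a 12.9 kcal/mol barrier at ωB97M-V/def2-TZVP//B3LYP-D3(BJ)/def2-SVP in the gas phase, in electronic energy with zero-point energy, above the reactant at its lowest located minimum. What comes next? Enthalpy, and here the calculation gives a 12.4 kcal/mol barrier at ωB97M-V/def2-TZVP//B3LYP-D3(BJ)/def2-SVP in the gas phase, in enthalpy, above the reactant at its lowest located minimum. Then free energy: the step stands behind a 13.7 kcal/mol barrier at ωB97M-V/def2-TZVP//B3LYP-D3(BJ)/def2-SVP in the gas phase, in free energy (harmonic, 1 atm), above the reactant at its lowest located minimum. What about the low modes? Their treatment gives a 13.4 kcal/mol barrier at ωB97M-V/def2-TZVP//B3LYP-D3(BJ)/def2-SVP in the gas phase, in free energy (low modes after Grimme, 1 atm), above the reactant at its lowest located minimum. And the standard state? You find a 13.7 kcal/mol barrier at ωB97M-V/def2-TZVP//B3LYP-D3(BJ)/def2-SVP in the gas phase, in free energy (harmonic, 1 M), above the reactant at its lowest located minimum and a 13.4 kcal/mol barrier at ωB97M-V/def2-TZVP//B3LYP-D3(BJ)/def2-SVP in the gas phase, in free energy (low modes after Grimme, 1 M), above the reactant at its lowest located minimum.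

Now keep the structures and change the method. Keeping the structures of the saddle point and of the minima on both sides as B3LYP-D3(BJ)/def2-SVP gave them, the barrier in electronic energy above the reactant at its lowest located minimum in the gas phase is 14.7 kcal/mol at B3LYP-D3(BJ)/def2-SVP, 13.0 kcal/mol at PBE0-D3(BJ)/def2-TZVP, 17.1 kcal/mol at ωB97X-D/6-311+G(d,p), 15.7 kcal/mol at ωB97X-D/def2-TZVP and 13.3 kcal/mol at ωB97M-V/def2-TZVP. How far does each stand from the method that made the geometries? With B3LYP-D3(BJ)/def2-SVP as the reference, PBE0-D3(BJ)/def2-TZVP//B3LYP-D3(BJ)/def2-SVP gives a barrier, counted from the reactant at its lowest located minimum, that is 1.7 kcal/mol lower, in electronic energy in the gas phase. Next, with B3LYP-D3(BJ)/def2-SVP as the reference, ωB97X-D/6-311+G(d,p)//B3LYP-D3(BJ)/def2-SVP gives a barrier, counted from the reactant at its lowest located minimum, that is 2.4 kcal/mol higher, in electronic energy in the gas phase. And then, with B3LYP-D3(BJ)/def2-SVP as the reference, ωB97X-D/def2-TZVP//B3LYP-D3(BJ)/def2-SVP moves the barrier, counted from the reactant at its lowest located minimum, by no more than 1.0 kcal/mol, in electronic energy in the gas phase: the two values count as about the same.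

Where does the step lead? The step ends with a reaction energy of -19.1 kcal/mol at B3LYP-D3(BJ)/def2-SVP in the gas phase, in electronic energy, between the minima at the two ends of the path. The same path has a reaction energy of -18.3 kcal/mol at ωB97M-V/def2-TZVP//B3LYP-D3(BJ)/def2-SVP in the gas phase, in electronic energy, between the minima at the two ends of the path.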